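Question: how high is the barrier for adding a vinylic carbon-hydrogen bond of `C=[CH2:6]` across the carbonyl group of `N[C:5](=[O:2])O`, and what does the transition state look like?

The forecaster could see the two reactants, the product `C=[CH:6][C:5](N)(O)[OH:2]`, the list of bonds that change, and the level and medium of the calculation. It could see no energy, no length and no bond order. The drawn structures say this much. C5 is the carbonyl carbon of the acid and bears an amino group, a hydroxyl group and the doubly bonded O2. C6 is one carbon of the alkene and carries H6. Between reactants and product, C5-C6 forms, O2-H6 forms and C6-H6 breaks, while C5-O2 drops to a single bond. The four reacting atoms C5, O2, H6 and C6 make up a ring of four at the transition state, and the product is one molecule in which C5 bears four single bonds.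

The forecaster reasoned that the bonds given up are strong ones and that those gained should be of like strength. It reasoned that the product would give up the stabilisation that the amino and hydroxyl groups lend the carbonyl group. On balance it expected a central transition state. The forecaster pictured the hydrogen shifting inside a tight four-membered arrangement, where overlap between the carbon-hydrogen bond and the carbonyl group would be poor. It thought that a vinylic hydrogen would be reluctant to migrate. It argued that the two groups on C5 should make that carbon a poorer target for the alkene carbon. From this it expected a very large barrier. For the geometry it expected the new carbon-carbon contact to be well drawn in, and it expected the breaking carbon-hydrogen bond to be stretched but not gone.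

Now the geometry of the saddle point, where the calculation gives C5-C6 at 2.28 Å and O2-H6 at 1.11 Å and C6-H6 at 1.60 Å at the transition state. On the meaning of the next terms: by bond order is meant the Wiberg bond order in the IAO basis, by charge the IAO charge, at B3LYP-D3(BJ)/def2-SVP on the data set's geometries. The calculation finds C5-C6 with a bond order of 0.25 at the transition state and C6-H6 with a bond order of 0.29. On the shares of change, C5-C6 has made 26% of its change in bond order, and C6-H6 has made 70% of its change in bond order. For the bond to oxygen, O2-H6 has made 58% of its change in bond order. Over the three, the three forming and breaking bonds have made 51% of their change in bond order on average. The carbonyl bond appears as C5-O2 with a bond order of 1.14.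

The question of height needs a convention: the level is B3LYP-D3/TZVP in the gas phase and the energies are given in electronic energy, unless something else is named; a barrier is counted from the separate reactants, each as the data set optimised it on its own. The RGD1 data set gives the energies, at B3LYP-D3/TZVP; ours, on the set's geometries, are the bond orders and charges, at B3LYP-D3(BJ)/def2-SVP; the set assigned the saddle point to this reaction with a trained classifier, and it reports no path followed from it at a DFT level. The calculation gives a 69.6 kcal/mol barrier in electronic energy at B3LYP-D3/TZVP in the gas phase (above the separate reactants, each as the data set optimised it on its own). Between the two sides it gives a reaction energy of 6.2 kcal/mol in electronic energy at B3LYP-D3/TZVP in the gas phase (between the molecules of the two sides, each as the data set optimised it on its own). For the way back it gives a 63.3 kcal/mol reverse barrier in electronic energy at B3LYP-D3/TZVP in the gas phase (above the product as the data set optimised it on its own).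

The verdicts, item by item. On the barrier: the blind forecast of 68.0 kcal/mol for the barrier in electronic energy at B3LYP-D3/TZVP in the gas phase (above the separate reactants, each as the data set optimised it on its own) was 1.6 kcal/mol too low, which counts as a hit. On the position of the transition state: the blind forecast that the transition state would be central holds: the transition state is central. On the forming carbon-carbon bond: the blind forecast of 2.05 Å for C5-C6 at the transition state was 0.23 Å too short. On the breaking bond to hydrogen: the forecast of 1.40 Å for C6-H6 was 0.20 Å too short. A second calculation, at the more reliable ωB97M-V/def2-TZVP//B3LYP-D3(BJ)/def2-SVP and with each molecule at its lowest located minimum, gives this step a forward barrier of 77.5 kcal/mol.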